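Take the bonds that have to be made and broken, by their atom labels, in this reaction: `C/[N:5]=[N+:8](\C)[N-:2]C(=O)C(F)(F)F.C[C:3](CC#N)=[CH2:1]>>C[N:5]1[N:8](C)[N:2](C(=O)C(F)(F)F)[C@@:3](C)(CC#N)[CH2:1]1`. The step drawn here, read from left to right, is a 1,3-dipolar cycloaddition of an azimine to an alkene. Which molecule brings what? The azimine `C/[N:5]=[N+:8](\C)[N-:2]C(=O)C(F)(F)F` is an open chain of three nitrogens, N5, N8 and N2. N5 carries a methyl group and is drawn with a double bond to N8. N8, in the middle, carries the second methyl group and the formal positive charge. N2, at the other end, carries the formal negative charge and is joined to a carbonyl carbon, which in turn bears the trifluoromethyl group. And the alkene? In `C[C:3](CC#N)=[CH2:1]` the double bond runs between C1 and C3. C1 is a bare methylene end, with two hydrogens and no substituent. C3 carries a methyl group and a methylene that leads on to the cyano group. Now count the changes. Two bonds form: N5-C1 joins the methylene end to the methyl-bearing end of the nitrogen chain, and N2-C3 joins the acylated nitrogen to the substituted alkene carbon. N5-N8 drops to a single bond, and C1-C3 drops to a single bond. What do you have at the end? The product `C[N:5]1[N:8](C)[N:2](C(=O)C(F)(F)F)[C@@:3](C)(CC#N)[CH2:1]1` is a five-membered ring of N5, N8, N2, C3 and C1, with three nitrogens in a row and both formal charges gone. C3 is now a stereocentre, bearing N2, C1, the methyl group and the cyanomethyl arm. On geometries from B3LYP-D3(BJ)/def2-SVP throughout: electronic energies in the gas phase, with barriers from the separated molecules. The barrier of this step: 3.5 kcal/mol at B3LYP-D3(BJ)/def2-SVP; 11.3 kcal/mol at B3LYP-D3(BJ)/def2-TZVP; the move, +7.8 kcal/mol. The 162 steps of its class computed alike show +6.4 kcal/mol in the median for that change, eight of ten between +4.5 kcal/mol and +7.8 kcal/mol: this step lies at the upper edge of that span. Add the class's median to a barrier at B3LYP-D3(BJ)/def2-SVP: in eight of ten or more of these steps the sum lay within 1.9 kcal/mol of the barrier at B3LYP-D3(BJ)/def2-TZVP; on a next step of the class allow for as much. For this step the sum is 9.9 kcal/mol and the barrier at B3LYP-D3(BJ)/def2-TZVP 11.3 kcal/mol: 1.4 kcal/mol apart, within the allowance; without the median added the miss is 7.8 kcal/mol; this step is itself among the 162 steps counted.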